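Exam question: what happens along the path of the reaction `C[C:9](C)(/[N:1]=[C:7](/N)[N:3]=[CH2:8])[CH3:2]>>C[C:9](C)=[N:1][C:7](=[NH2+])[N:3]([CH2-:8])[CH3:2]`, where does its transition state lie, how high is its barrier, and do its bonds change together or one after the other?

At the reactant end of the path the structure is a chain that runs C9, N1, C7, N3, C8. C9 carries three methyl groups, and C2 is one of them. C9 is joined by a single bond to N1, N1 by a double bond to C7, C7 by a single bond to N3, and N3 by a double bond to the methylene carbon C8. C7 also bears an amino group. The molecule carries no formal charge.

Now the other side as drawn. C2 stands on N3, and C9 keeps its two remaining methyl groups. C9 is doubly bonded to N1, and N1 singly to C7. C7 is doubly bonded to the nitrogen of the former amino group, which bears a formal positive charge, and C8 bears a formal negative charge. N1 and C7 stand between C9 and N3, so the methyl group C2 has moved across that part of the chain.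

Setting the two sides against each other gives the list of bonds. C2-N3 forms and C9-C2 breaks. C8-N3 drops to a single bond, C9-N1 rises to a double bond, and C7-N1 drops to a single bond.

Two questions stay open. Where on the path does the transition state lie? Do C9-C2 and C2-N3 change together or one after the other?

For the numbers that follow, barriers are counted from the minimum at the reactant end of the path; unless something else is named they are given in electronic energy, in the gas phase, at B3LYP-D3(BJ)/def2-SVP. Likewise, charges are IAO charges and bond orders are Wiberg bond orders in the IAO basis.

The atom to watch is C2, with its distance to C9 and its distance to N3. 2% into the stretch of the path in which the bonds change, the electronic energy at B3LYP-D3(BJ)/def2-SVP in the gas phase stands at 30.6 kcal/mol above the minimum at the reactant end of the path; C2-N3 is 2.46 Å long (bond order 0.03), C9-C2 is 1.85 Å long (0.89).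

Next comes the summit of the path. The transition state lies at 57% of the stretch of the path in which the bonds change, and judged by how far the bond changes have come, the transition state is central. The two bonds at C2 are again the thing to look at there. 57% into the stretch of the path in which the bonds change, the electronic energy at B3LYP-D3(BJ)/def2-SVP in the gas phase stands at 71.6 kcal/mol above the minimum at the reactant end of the path; C2-N3 is 2.10 Å long (bond order 0.40), C9-C2 is 2.48 Å long (0.26).

The point at 57% of that stretch is not the path's end: its energy stands 38.3 kcal/mol above the minimum at the product end of the path. For the whole step the calculation gives a reaction energy of 33.3 kcal/mol in electronic energy between the minima at the two ends of the path at B3LYP-D3(BJ)/def2-SVP in the gas phase.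

How high is the barrier of the step? The step carries a barrier in electronic energy above the minimum at the reactant end of the path at B3LYP-D3(BJ)/def2-SVP in the gas phase that comes to 71.6 kcal/mol. Beside it stands a barrier in electronic energy above the minimum at the reactant end of the path at ωB97M-V/def2-TZVP//B3LYP-D3(BJ)/def2-SVP in the gas phase that comes to 84.4 kcal/mol.

And how do the two bonds at C2 share the change between them? The path runs in one stage, and along the path C2-N3 lags behind C9-C2. C9-C2 reaches half of its change at 41% of the stretch of the path in which the bonds change, and C2-N3 reaches half of its change at 65% of that stretch.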